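Start with what is drawn. The azide `CS(=O)(=O)[N:2]=[N+:5]=[N-:3]` has a methylsulfonyl group on N2, with N5 in the middle of the nitrogen chain and N3 bare at the other end. The alkyne `CC[C:1]#[CH:8]` has an ethyl group on C1 and a hydrogen on C8. These two molecules can line up in two ways, and two bonds form on each path. Lined up one way, the reaction is `CS(=O)(=O)[N:2]=[N+:5]=[N-:3].CC[C:1]#[CH:8]>>CC[c:1]1[n:2](S(C)(=O)=O)[n:5][n:3][cH:8]1`: N2-C1 forms and N3-C8 forms. This is the substituted carbon at substituted nitrogen path, and its product `CC[c:1]1[cH:8][n:3][n:5][n:2]1S(C)(=O)=O` has the ethyl and sulfonyl groups on neighbouring ring atoms. Turned round, N2-C8 forms and N3-C1 forms. This is the substituted carbon at terminal nitrogen path, and its product is `CC[c:1]1[cH:8][n:2](S(C)(=O)=O)[n:5][n:3]1`, where C8 is bonded to both C1 and N2. Each product holds a five-membered ring of three nitrogens and two carbons.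

A forecast was made from these structures before any calculation. The forecaster reasoned that the sulfonyl group would make the azide a poor donor and a good acceptor. The forecaster thought that the alkyne would donate into the empty orbital of the azide. That orbital was expected to be concentrated on N3, and N2 was thought to be shielded by its sulfonyl group. The forecaster reasoned that the ethyl group would push electron density along the triple bond, and that the larger lobe of the donor orbital would lie on C8. The forecaster reasoned that C8 and N3 would be the best match, and that N2 would then bond to C1. With that pairing the ethyl and sulfonyl groups would come close to each other. The forecaster judged that the ethyl group was small, and that the orbital match would outweigh this contact. The forecaster expected that the substituted carbon at substituted nitrogen path would have the lower barrier, and that the margin would be small.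

Unless something else is named, an energy here is an electronic energy at ωB97M-V/def2-TZVP on geometries from B3LYP-D3(BJ)/def2-SVP in the gas phase and a barrier is counted from the separated molecules. On the order of the two paths, the blind forecast that the substituted carbon at substituted nitrogen path would have the lower barrier holds: the barrier in electronic energy above the separated molecules at ωB97M-V/def2-TZVP//B3LYP-D3(BJ)/def2-SVP in the gas phase on the substituted carbon at substituted nitrogen path, 18.5 kcal/mol, is lower than that on the substituted carbon at terminal nitrogen path, 19.8 kcal/mol. The blind forecast of 1.5 kcal/mol for the gap by which the substituted carbon at substituted nitrogen path would lie below the other, both barriers taken in electronic energy above the separated molecules at ωB97M-V/def2-TZVP//B3LYP-D3(BJ)/def2-SVP in the gas phase, came out 0.2 kcal/mol too large, which counts as a hit.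

Next come the transition states. On the substituted carbon at substituted nitrogen path, the reacting atoms form a ring of five atoms. At this saddle point, N3-C8 at the transition state of the substituted carbon at substituted nitrogen path, 2.11 Å, is shorter than N2-C1, 2.28 Å. The other path has 2.19 Å for N2-C8 and 2.19 Å for N3-C1 at the transition state of the substituted carbon at terminal nitrogen path, and N3-C1 and N2-C8 are about equally far along at the transition state of the substituted carbon at terminal nitrogen path.

Now for the verdict on the two paths. The substituted carbon at substituted nitrogen path is favoured over the substituted carbon at terminal nitrogen path, of the paths computed. In the calculation, the barrier in electronic energy above the separated molecules at ωB97M-V/def2-TZVP//B3LYP-D3(BJ)/def2-SVP in the gas phase of the substituted carbon at terminal nitrogen path lies 1.3 kcal/mol above that of the substituted carbon at substituted nitrogen path.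

Two questions remain about the saddle points: how far have the forming bonds come, and how evenly? The bond orders are of Wiberg's kind, in the IAO basis, at B3LYP-D3(BJ)/def2-SVP. On the distance covered, the mean share of their change in bond order that the two forming bonds have made at the transition state of the substituted carbon at substituted nitrogen path, 22%, and that at the transition state of the substituted carbon at terminal nitrogen path, 22%, are about the same. The transition state is early in both paths. On evenness, the synchronicity at the transition state of the substituted carbon at substituted nitrogen path, 0.84, is smaller than that at the transition state of the substituted carbon at terminal nitrogen path, 0.98.

Turning to the two finished rings, the reaction energy in electronic energy between the separate, relaxed molecules of the two sides at ωB97M-V/def2-TZVP//B3LYP-D3(BJ)/def2-SVP in the gas phase on the substituted carbon at substituted nitrogen path, -66.2 kcal/mol, and that on the substituted carbon at terminal nitrogen path, -66.2 kcal/mol, are about the same. The method behind the geometries gives its own pair of barriers, and the barrier in electronic energy above the separated molecules at B3LYP-D3(BJ)/def2-SVP in the gas phase on the substituted carbon at terminal nitrogen path, 13.9 kcal/mol, is higher than that on the substituted carbon at substituted nitrogen path, 12.1 kcal/mol.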